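`[N-:3]=[N+:2]=[O:8].C[C:4](C)=[CH:5]C1CCCC1`

Which bonds have to be made and broken among O8, N3, C4 and C5 in `[N-:3]=[N+:2]=[O:8].C[C:4](C)=[CH:5]C1CCCC1>>C[C:4]1(C)[N:3]=[N:2][O:8][C@@H:5]1C1CCCC1`?

The step drawn here, read from left to right, is a 1,3-dipolar cycloaddition of nitrous oxide to an alkene.

Two bonds form: O8-C5 joins the oxygen end of one molecule to a carbon of the other, and N3-C4 joins its nitrogen end to the second carbon. No bond breaks outright. O8-N2 drops to a single bond, and C5-C4 drops to a single bond.

What are the two molecules on the left? One is nitrous oxide, a chain of three atoms in the sequence N3, N2, O8, with a formal negative charge on N3 and a formal positive charge on N2. The other is an alkene, with its double bond between C4 and C5.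

What sits at the two alkene carbons? C4 carries two methyl groups. C5 carries one hydrogen and a cyclopentyl group.

What stands on the right? The product is one neutral molecule with no formal charges. Its new ring has five atoms, in the sequence C4, N3, N2, O8, C5, and C5 closes it back to C4. C5 is drawn as a stereocentre, bearing O8, C4, its hydrogen and the cyclopentyl group.

One set of geometries, optimised at B3LYP-D3(BJ)/def2-SVP, serves both levels; electronic energies in the gas phase are used throughout; reaction energies are differences between the separate, relaxed molecules of the two sides.

This step's reaction energy is -10.0 kcal/mol at B3LYP-D3(BJ)/def2-SVP and -5.2 kcal/mol at B3LYP-D3(BJ)/def2-TZVP, a shift of +4.8 kcal/mol.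

In this class, with 152 steps counted, shifts run from +3.4 kcal/mol to +4.7 kcal/mol in eight cases of ten, with a median of +4.0 kcal/mol; among those counted, this step lies over that span.

As to a further step of the class, the class's rule gives that step's reaction energy at B3LYP-D3(BJ)/def2-TZVP as the one at B3LYP-D3(BJ)/def2-SVP plus 4.0 kcal/mol, allowing 0.7 kcal/mol (how far that span reaches from its median); such a margin covers the move from one level to the other and says nothing of the error left at the second.

This step by the rule: -10.0 kcal/mol plus 4.0 kcal/mol comes to -6.0 kcal/mol; the value computed at B3LYP-D3(BJ)/def2-TZVP is -5.2 kcal/mol, a gap of 0.8 kcal/mol, outside the margin. On the same geometries the more reliable ωB97M-V/def2-TZVP gives this step a reaction energy of -15.3 kcal/mol.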